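Which bonds are made and broken in `Br[C:4]([CH:9]=[CH2:3])=[CH2:5].COC(=O)[C:7](Br)=[CH2:8]>>COC(=O)[C@@:7]1(Br)[CH2:5][C:4](Br)=[CH:9][CH2:3][CH2:8]1`, and what barrier does this step have? As drawn, from left to right, this step is a Diels-Alder reaction. Two bonds have to be made: C3-C8 forms between the methylene ends C3 and C8, and C5-C7 forms between the methylene end C5 and the substituted carbon C7. None breaks. C3-C9 drops to a single bond, C4-C5 drops to a single bond and C8-C7 drops to a single bond, while C9-C4 rises to a double bond. Both reactants are open chains, and each carries one bromine atom on a doubly bonded carbon. In the diene `Br[C:4]([CH:9]=[CH2:3])=[CH2:5]`, C5 and C3 are the methylene ends, joined through C4 and C9; C4 bears the bromine atom and C9 a hydrogen atom. In `COC(=O)[C:7](Br)=[CH2:8]` the reacting double bond is C8-C7: C8 is a methylene end, and C7 bears a bromine atom and a methyl ester group, whose carbonyl carbon stands directly on C7. Each bromine atom stays on its carbon, and the ester group stays as drawn. The product `COC(=O)[C@@:7]1(Br)[CH2:5][C:4](Br)=[CH:9][CH2:3][CH2:8]1` holds a new ring of six carbons: C7, C5, C4, C9, C3 and C8. C7 is now a stereocentre, carrying its bromine atom, its ester group and the ring neighbours C5 and C8, and C4 bears its bromine atom on the one ring double bond. At the saddle point the reacting atoms form a ring of six atoms, with an endo shape and with the ester's carbonyl group s-cis to the reacting double bond C8-C7. Electronic energies in the gas phase, barriers from the separated molecules; both levels on geometries from B3LYP-D3(BJ)/def2-SVP. The barrier of this step: 16.2 kcal/mol at M06-2X/def2-TZVP; 16.7 kcal/mol at ωB97M-V/def2-TZVP; the move, +0.5 kcal/mol. That move has a median of +0.7 kcal/mol in its class (3,831 steps computed alike) and runs from -0.2 kcal/mol to +1.2 kcal/mol in eight of ten: this step lies inside that span. A next step of this class computed alike: its barrier at M06-2X/def2-TZVP plus the class's median, give or take 0.9 kcal/mol, is what to expect at ωB97M-V/def2-TZVP: it held in eight of ten or more of these steps. For this step the sum is 16.9 kcal/mol and the barrier at ωB97M-V/def2-TZVP 16.7 kcal/mol: 0.2 kcal/mol apart, within the allowance.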